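The forecaster saw the structures and the bonds that change, and nothing of the calculation: `CC[N-:6]/[N+:2](C)=[N:8]/C.C[CH:1]=[CH2:5]>>CC[N:6]1[N:2](C)[N:8](C)[CH2:5][C@@H:1]1C`. It had no energy, no length and no charge to lean on. The step drawn here, read from left to right, is a 1,3-dipolar cycloaddition of an azimine to an alkene. Partner A is `CC[N-:6]/[N+:2](C)=[N:8]/C`, which bears N2, N6 and N8, and partner B is `[CH2:5]=[CH:1]C`, which bears C1 and C5.

What can be read from the drawing alone? N6 carries the formal negative charge, N2 carries the formal positive charge, and N2 is joined to N8 by a double bond. N6 bears an ethyl group, while N2 and N8 each bear a methyl group. C1 bears the methyl group of the alkene, and C5 is its methylene end. N8-C5 and N6-C1 are the two new bonds, and they close a five-membered ring of three nitrogens and two carbons.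

Everything beyond that has to be reasoned, and a sceptic asks on what grounds. The forecaster reasoned that the barrier would be set mainly by the bending both partners need to reach the forming distances. The forecaster judged the three-nitrogen dipole to be soft and easily distorted. The forecaster expected the methyl group on the alkene to add somewhat to the cost. A single figure for the climb from the separated molecules was expected to come from these considerations. The forecaster reasoned that the methyl group on C1 would hold N6-C1 back, and that partial positive character at that carbon would keep this bond the longer of the two. The forecaster expected N8-C5 to be the shorter bond at the unencumbered terminal carbon. The forecaster inferred that forming bonds still beyond their final lengths and partners only partly bent would mark a central transition state.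

What has to be known first is the height of the climb. Unless the sentence names something else, read every energy as electronic energy at ωB97M-V/def2-TZVP on geometries from B3LYP-D3(BJ)/def2-SVP in the gas phase and every barrier as measured from the separated molecules. Which partner pays for the reshaping? The electronic distortion energy of partner A at B3LYP-D3(BJ)/def2-SVP in the gas phase, 20.5 kcal/mol, is larger than that of partner B, 10.0 kcal/mol. Against that cost stands an electronic interaction energy of -15.4 kcal/mol between the two distorted partners at the transition state at B3LYP-D3(BJ)/def2-SVP in the gas phase. The 20.5 kcal/mol of electronic energy to distort partner A, the 10.0 kcal/mol of electronic energy to distort partner B and the electronic interaction energy of -15.4 kcal/mol between them add up to the barrier of 15.1 kcal/mol in electronic energy above the separated molecules at B3LYP-D3(BJ)/def2-SVP in the gas phase. Level after level on the same structures (the saddle point and the minima on both sides, from B3LYP-D3(BJ)/def2-SVP), the barrier in electronic energy above the separated molecules in the gas phase reads 15.1 kcal/mol at B3LYP-D3(BJ)/def2-SVP, 17.5 kcal/mol at M06-2X/6-311+G(d,p), 18.0 kcal/mol at PBE0-D3(BJ)/def2-TZVP, 19.9 kcal/mol at ωB97X-D/6-311+G(d,p) and 20.0 kcal/mol at ωB97M-V/def2-TZVP. The blind forecast of 17.0 kcal/mol for the barrier in electronic energy above the separated molecules at ωB97M-V/def2-TZVP//B3LYP-D3(BJ)/def2-SVP in the gas phase turned out 3.0 kcal/mol too low.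

And the step as a whole? Closing the ring carries a -36.7 kcal/mol reaction energy in electronic energy between the separate, relaxed molecules of the two sides at ωB97M-V/def2-TZVP//B3LYP-D3(BJ)/def2-SVP in the gas phase.

The next question concerns the electrons. Bond orders are Wiberg bond orders in the IAO basis and charges are IAO charges, at B3LYP-D3(BJ)/def2-SVP. Which orbital pair lies closest before the partners meet? The gap from the HOMO of partner B to the LUMO of partner A at B3LYP-D3(BJ)/def2-SVP, 6.4 eV, is larger than the gap from the HOMO of partner A to the LUMO of partner B at B3LYP-D3(BJ)/def2-SVP, 6.0 eV. How much charge has crossed between them on reaching the top of the climb? The calculation assigns a net charge of 0.01 e on partner A at the transition state and a net charge of -0.01 e on partner B at the transition state.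

Then the geometry, one bond at a time. The optimised structure has N8-C5 measuring 2.10 Å at the transition state. The forecast of 2.20 Å for N8-C5 turned out 0.10 Å too long, which counts as a hit. The second new bond appears as N6-C1 measuring 2.14 Å. The forecast of 2.35 Å for N6-C1 turned out 0.21 Å too long.

Lengths alone leave open how far the change has gone, so the end point is needed as well. The finished ring has N8-C5 measuring 1.45 Å at the product end of the path and N6-C1 measuring 1.49 Å. Bond orders give a second measure, and the computed structure has N8-C5 with a bond order of 0.42 at the transition state and N6-C1 with a bond order of 0.39. Inside the two partners the calculation has N8-N2 with a bond order of 1.26, C5-C1 with a bond order of 1.48 and N6-N2 with a bond order of 1.27. The two forming bonds have made 41% of their change in bond order on average. The blind forecast that the transition state would be central holds: this is a central transition state.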